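`C[N:6]([SiH3:1])[C:5](c1cccc(C(F)(F)F)c1)=[O:4]`

The amide nitrogen N6 carries three groups: a methyl group, a silyl group bonded through Si1, and the carbonyl carbon C5. C5 in turn holds the doubly bonded oxygen O4 and a benzene ring with a trifluoromethyl group at the meta position, so C5 stands between N6 and O4. The step as drawn is `C[N:6]([SiH3:1])[C:5](c1cccc(C(F)(F)F)c1)=[O:4]>>C/[N:6]=[C:5](\c1cccc(C(F)(F)F)c1)[O:4][SiH3:1]`. The step drawn here, read from left to right, is a 1,3-shift of a silyl group from nitrogen to oxygen. Reading the two sides against each other, Si1-O4 forms and Si1-N6 breaks. N6-C5 rises to a double bond, and C5-O4 drops to a single bond. The methyl group stays on N6 and the benzene ring stays on C5.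

The saddle point and the minima on both sides were optimised at B3LYP-D3(BJ)/def2-SVP in the gas phase. Every other level named here is a single point on those structures. How high is the barrier at the level of the geometry? What does each single point give for the barrier and for the reaction energy, and how far does each barrier stand from the first one? Energies are given in electronic energy at B3LYP-D3(BJ)/def2-SVP in the gas phase, unless something else is named, and a barrier is counted from the reactant at its lowest located minimum. For this step the calculation gives a 12.1 kcal/mol barrier in electronic energy above the reactant at its lowest located minimum at B3LYP-D3(BJ)/def2-SVP in the gas phase. The first single point on the same structures returns a 9.9 kcal/mol barrier in electronic energy above the reactant at its lowest located minimum at B3LYP/6-31G(d)//B3LYP-D3(BJ)/def2-SVP in the gas phase. The next one returns an 11.6 kcal/mol barrier in electronic energy above the reactant at its lowest located minimum at B3LYP-D3(BJ)/def2-TZVP//B3LYP-D3(BJ)/def2-SVP in the gas phase. The last single point returns an 11.3 kcal/mol barrier in electronic energy above the reactant at its lowest located minimum at M06-2X/def2-TZVP//B3LYP-D3(BJ)/def2-SVP in the gas phase.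

Now the reaction energies, in the same sequence of levels. For the step from the amide to its silylated isomer, the optimised structures have a reaction energy in electronic energy between the separate, relaxed molecules of the two sides at B3LYP-D3(BJ)/def2-SVP in the gas phase that comes to 4.7 kcal/mol. The first single point yields a reaction energy in electronic energy between the separate, relaxed molecules of the two sides at B3LYP/6-31G(d)//B3LYP-D3(BJ)/def2-SVP in the gas phase that comes to 2.7 kcal/mol. The next one yields a reaction energy in electronic energy between the separate, relaxed molecules of the two sides at B3LYP-D3(BJ)/def2-TZVP//B3LYP-D3(BJ)/def2-SVP in the gas phase that comes to 3.1 kcal/mol. The last one yields a reaction energy in electronic energy between the separate, relaxed molecules of the two sides at M06-2X/def2-TZVP//B3LYP-D3(BJ)/def2-SVP in the gas phase that comes to 2.0 kcal/mol.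

What remains is the distance of each single-point barrier from the barrier of the geometry's own level. In electronic energy in the gas phase, the change from B3LYP-D3(BJ)/def2-SVP to B3LYP/6-31G(d)//B3LYP-D3(BJ)/def2-SVP lowers the barrier, counted from the reactant at its lowest located minimum, by 2.1 kcal/mol. For the next single point, in electronic energy in the gas phase, the change from B3LYP-D3(BJ)/def2-SVP to B3LYP-D3(BJ)/def2-TZVP//B3LYP-D3(BJ)/def2-SVP moves the barrier, counted from the reactant at its lowest located minimum, by 0.4 kcal/mol, which counts as about the same. For the last one, in electronic energy in the gas phase, the change from B3LYP-D3(BJ)/def2-SVP to M06-2X/def2-TZVP//B3LYP-D3(BJ)/def2-SVP moves the barrier, counted from the reactant at its lowest located minimum, by 0.8 kcal/mol, which counts as about the same.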